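The forecaster could see the drawn structures and the bonds that change. It could see no number of the calculation. The reaction as drawn is `C1CCN(C([C@@H](NC(=O)[C@H]2CCCN2)[C@@H:3]([O:1][C:2](C)=[O:4])[CH3:8])=O)[C@H]1C(=O)N[C@@H](CO)C(=O)N>>[OH:4][C:2](=[O:1])C.C(=O)([C@H](CO)NC(=O)[C@@H]1N(CCC1)C(=O)[C@@H](NC([C@@H]1NCCC1)=O)[CH:3]=[CH2:8])N`.

As drawn, the step is a loss of acetic acid from an acetate.

What can anyone read off this drawing? In the reactant O1 joins C3 to the carbon C2, and O4 is the carbonyl oxygen on C2. C8 is the methyl carbon on C3, and it bears H8. C3 also bears the peptide chain. O4-H8 forms; O1-C3 and C8-H8 break. Three further changes show in the drawing: C2-O4 falls to a single bond, C2-O1 becomes double, and C3-C8 turns into a double bond. The products are acetic acid and a peptide with a vinyl group.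

What would a reader of the structures have to decide? Two things: how high the barrier is, and how far two of these bonds stretch.

The forecaster reasoned that cleavage of O1-C3 would run ahead of the transfer of H8. It expected C3 to carry positive character and the departing acetate to carry negative charge. It expected a secondary carbon to stabilise that charge better than a primary one. The forecaster also reasoned that an amide nitrogen and a carbonyl group on the neighbouring carbon should disfavour the charge. It expected this to cancel much of the secondary advantage and perhaps add slightly to the barrier. The forecaster assumed that the free energy correction would be small and slightly lowering. For the geometry, the forecaster expected O1-C3 to be greatly stretched, with ion-pair-like character. It expected C8-H8 to be moderately stretched, with H8 somewhat nearer to carbon.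

What stands behind any number that can answer this? Behind the energies and geometries stands OrbMol v2, a neural network potential. The potential was trained to match ωB97M-V in def2-TZVPD. Every electronic energy carries a correction from a small network trained on like steps at the potential's target DFT level. Throughout, values are gas-phase free energy (298 K and 1 atm, low modes after Grimme), measured from the reactant-side minimum.

How high is the step, then? The computation yields a barrier of 44.4 kcal/mol for it. The blind forecast of 45.0 kcal/mol for the barrier was 0.6 kcal/mol too high. A single initial conformer underlies the barrier.

And what of the balance between the two sides? It comes to a 7.0 kcal/mol reaction energy from the first minimum to the last, where the products remain together as one complex.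

The bonds come next, and they need a measure: the bond orders are Wiberg values, by GFN2-xTB. The three bonds that form or break appear as O4-H8 with a bond order of 0.36 at the saddle point, O1-C3 with a bond order of 0.28 and C8-H8 with a bond order of 0.45. The three remaining bonds give C2-O4 with a bond order of 1.40, C2-O1 with a bond order of 1.49 and C3-C8 with a bond order of 1.44.

Do the distances say the same thing in ångström? For the bond to O4, the optimised structures have O4-H8 at 1.32 Å at the transition state, against O4-H8 measuring 0.97 Å at the product end.

How far apart do O1 and C3 stand? The computation shows an O1-C3 separation of 1.45 Å at the reactant end, against O1-C3 measuring 2.04 Å at the saddle point. The guess of 2.20 Å for O1-C3 turned out 0.16 Å too long.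

And the bond that gives up H8? Here the structures show a C8-H8 separation of 1.09 Å at the reactant end of the path, against C8-H8 measuring 1.32 Å in the transition state. The forecast of 1.30 Å for C8-H8 turned out 0.02 Å too short. Thermal terms were taken from the potential without the correction.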